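Take the structures as drawn, `C[CH:6]=[N+:7]=[N-:4].C[C:3](C=O)=[CH2:1]>>C[C@@H:6]1[N:7]=[N:4][CH2:1][C@@:3]1(C)C=O`. C6 carries a methyl group and one hydrogen. C3 carries a methyl group and the carbonyl group, and C1 is a methylene end. N4 is the terminal nitrogen of the diazo unit. C6-C3 and N4-C1 are the two bonds that form, so C3 ends with four carbon neighbours. The product is a five-membered ring with a nitrogen-nitrogen double bond.

The step drawn here, read from left to right, is a 1,3-dipolar cycloaddition of a diazo compound to an alkene.

What should this pair do? The forecaster reasoned that C6 would go most naturally to the terminal carbon C1. It reasoned that a bond from C6 to the substituted carbon C3 was electronically mismatched. The barrier was expected to lie above that of a simple addition to a plain alkene. The forecaster expected the exchange of pi bonds for two new sigma bonds to be strongly downhill. It expected the lost conjugation of the carbonyl group to reduce that gain somewhat.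

Before any figure, what is being counted? Here energies are given in electronic energy at ωB97M-V/def2-TZVP//B3LYP-D3(BJ)/def2-SVP in the gas phase and a barrier is counted from the separated molecules, unless something else is named. How high does the saddle point stand? The calculation arrives at a 12.0 kcal/mol barrier in electronic energy above the separated molecules at ωB97M-V/def2-TZVP//B3LYP-D3(BJ)/def2-SVP in the gas phase. The blind forecast of 20.0 kcal/mol for the barrier in electronic energy above the separated molecules at ωB97M-V/def2-TZVP//B3LYP-D3(BJ)/def2-SVP in the gas phase lies 8.0 kcal/mol over the calculated value.

Is bare electronic energy all that has to be known? Next comes a 13.9 kcal/mol barrier in electronic energy with zero-point energy above the separated molecules at ωB97M-V/def2-TZVP//B3LYP-D3(BJ)/def2-SVP in the gas phase. Then comes a 12.9 kcal/mol barrier in enthalpy above the separated molecules at ωB97M-V/def2-TZVP//B3LYP-D3(BJ)/def2-SVP in the gas phase. What happens once free energy is asked for? The harmonic treatment stands at a 27.0 kcal/mol barrier in free energy (harmonic, 1 atm) above the separated molecules at ωB97M-V/def2-TZVP//B3LYP-D3(BJ)/def2-SVP in the gas phase. The treatment of low modes after Grimme places the entropy of each vibration between that of a harmonic oscillator and that of a free rotor, closer to the rotor the softer the vibration, while zero-point energy and enthalpy stay harmonic. This treatment yields a 27.2 kcal/mol barrier in free energy (low modes after Grimme, 1 atm) above the separated molecules at ωB97M-V/def2-TZVP//B3LYP-D3(BJ)/def2-SVP in the gas phase. Does the standard state matter? The harmonic answer is a 25.1 kcal/mol barrier in free energy (harmonic, 1 M) above the separated molecules at ωB97M-V/def2-TZVP//B3LYP-D3(BJ)/def2-SVP in the gas phase. The answer with treated low modes is a 25.3 kcal/mol barrier in free energy (low modes after Grimme, 1 M) above the separated molecules at ωB97M-V/def2-TZVP//B3LYP-D3(BJ)/def2-SVP in the gas phase.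

From where should the count start? The two partners can also meet in a complex at the reactant end of the path. That zero carries a 16.8 kcal/mol barrier in electronic energy above the complex of the two partners at ωB97M-V/def2-TZVP//B3LYP-D3(BJ)/def2-SVP in the gas phase. With treated low modes it carries a 19.3 kcal/mol barrier in free energy (low modes after Grimme, 1 atm) above the complex of the two partners at ωB97M-V/def2-TZVP//B3LYP-D3(BJ)/def2-SVP in the gas phase.

Where does the step lead? The two sides show a reaction energy of -37.1 kcal/mol in electronic energy between the separate, relaxed molecules of the two sides at ωB97M-V/def2-TZVP//B3LYP-D3(BJ)/def2-SVP in the gas phase. The path shows a reaction energy of -32.3 kcal/mol in electronic energy between the minima at the two ends of the path at ωB97M-V/def2-TZVP//B3LYP-D3(BJ)/def2-SVP in the gas phase. The geometry method shows a reaction energy of -23.4 kcal/mol in electronic energy between the minima at the two ends of the path at B3LYP-D3(BJ)/def2-SVP in the gas phase. The final check concerns the two sides: the blind forecast of -33.0 kcal/mol for the reaction energy in electronic energy between the separate, relaxed molecules of the two sides at ωB97M-V/def2-TZVP//B3LYP-D3(BJ)/def2-SVP in the gas phase lies 4.1 kcal/mol over the calculated value.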